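One reactant: `CC(C)/[CH:1]=[S+:6]/[O-:4]`. C1 carries an isopropyl group and one hydrogen and is double-bonded to S6, and S6 carries O4; S6 is drawn with a formal positive charge, O4 with a formal negative one. The other reactant: `CO[C:8](C)=[CH2:7]`. C8 carries a methoxy group and a methyl group, and C7 is a methylene end. Product as drawn: `CO[C@@:8]1(C)[C@@H:1](C(C)C)[S:6][O:4][CH2:7]1`. Reading across, C1-C8 forms and O4-C7 forms, so C1, C8, C7, O4 and S6 end up in a five-membered ring. C1-S6 drops to a single bond, and C8-C7 drops to a single bond.

The step drawn here, read from left to right, is a 1,3-dipolar cycloaddition of a sulfine (a thiocarbonyl oxide) to an alkene. This sulfine has two forms, and this step starts from the one with the larger group on carbon across from the oxygen; its barrier and reaction energy count from that form alone.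

At the saddle point the reacting atoms form a ring of five atoms, and the shape is exo, with methyl as the reference group. The saddle point and the minima on both sides were optimised at B3LYP-D3(BJ)/def2-SVP in the gas phase; every other level below is a single point on those geometries.

Two things are open. How high is this saddle point, and how much energy comes out on the way to the ring? And how far do those two numbers differ from level to level?

Here the level is B3LYP-D3(BJ)/def2-SVP in the gas phase, energies are told in electronic energy and a barrier is measured from the separated molecules, save where something else is named. The calculation gives a barrier that comes to 16.4 kcal/mol above the separated molecules, in electronic energy at B3LYP-D3(BJ)/def2-SVP in the gas phase. The step to the ring carries a reaction energy that comes to -35.6 kcal/mol between the separate, relaxed molecules of the two sides, in electronic energy at B3LYP-D3(BJ)/def2-SVP in the gas phase.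

Now the single points, one level after another. On those geometries, the first level yields a barrier that comes to 28.1 kcal/mol above the separated molecules, in electronic energy at B3LYP/6-31G(d)//B3LYP-D3(BJ)/def2-SVP in the gas phase. The step to the ring there carries a reaction energy that comes to -23.2 kcal/mol between the separate, relaxed molecules of the two sides, in electronic energy at B3LYP/6-31G(d)//B3LYP-D3(BJ)/def2-SVP in the gas phase. As for the shift, going from B3LYP-D3(BJ)/def2-SVP to B3LYP/6-31G(d)//B3LYP-D3(BJ)/def2-SVP, in electronic energy in the gas phase, raises the barrier, counted from the separated molecules, by 11.7 kcal/mol.

The next level on the same geometries has a barrier that comes to 16.8 kcal/mol above the separated molecules, in electronic energy at B3LYP-D3(BJ)/6-31G(d)//B3LYP-D3(BJ)/def2-SVP in the gas phase. Beside it stands a reaction energy that comes to -34.2 kcal/mol between the separate, relaxed molecules of the two sides, in electronic energy at B3LYP-D3(BJ)/6-31G(d)//B3LYP-D3(BJ)/def2-SVP in the gas phase. For the notes, going from B3LYP-D3(BJ)/def2-SVP to B3LYP-D3(BJ)/6-31G(d)//B3LYP-D3(BJ)/def2-SVP, in electronic energy in the gas phase, moves the barrier, counted from the separated molecules, by 0.4 kcal/mol: the two values count as about the same.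

The level after that, again on those geometries, yields a barrier that comes to 21.9 kcal/mol above the separated molecules, in electronic energy at M06-2X/6-311+G(d,p)//B3LYP-D3(BJ)/def2-SVP in the gas phase. Beside it stands a reaction energy that comes to -38.7 kcal/mol between the separate, relaxed molecules of the two sides, in electronic energy at M06-2X/6-311+G(d,p)//B3LYP-D3(BJ)/def2-SVP in the gas phase. As for the shift, going from B3LYP-D3(BJ)/def2-SVP to M06-2X/6-311+G(d,p)//B3LYP-D3(BJ)/def2-SVP, in electronic energy in the gas phase, raises the barrier, counted from the separated molecules, by 5.5 kcal/mol.

The last level on the same geometries yields a barrier that comes to 28.7 kcal/mol above the separated molecules, in electronic energy at M06-2X/def2-TZVP//B3LYP-D3(BJ)/def2-SVP in the gas phase. Beside it stands a reaction energy that comes to -27.4 kcal/mol between the separate, relaxed molecules of the two sides, in electronic energy at M06-2X/def2-TZVP//B3LYP-D3(BJ)/def2-SVP in the gas phase. For the notes, going from B3LYP-D3(BJ)/def2-SVP to M06-2X/def2-TZVP//B3LYP-D3(BJ)/def2-SVP, in electronic energy in the gas phase, raises the barrier, counted from the separated molecules, by 12.3 kcal/mol.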